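`CCOC1=[CH:9][C@@H:2]2[N:6]=[N:10][C@@:5]1(C)[N:1]=[N:4]2>>CCOc1[c:5](C)[n:10][n:6][cH:2][cH:9]1.[N:4]#[N:1]`

`C[C@@:5]12C(C3CC3)=[CH:9][C@@H:2]([N:6]=[N:10]1)[N:4]=[N:1]2>>C[c:5]1c(C2CC2)[cH:9][cH:2][n:6][n:10]1.[N:4]#[N:1]`

Taken from left to right as drawn, each of the two reactions is a retro-Diels-Alder loss of dinitrogen from the bicyclic adduct of an azine and an alkyne.

The ethoxy member and the cyclopropyl member share the same core on the left-hand side: a bicyclic cage with bridgehead carbons C2 and C5, where C2 carries a hydrogen and C5 a methyl group. Three two-atom bridges join these bridgeheads: N1 and N4, N6 and N10, and a carbon-carbon double bond made up of C9 and an unlabelled carbon. On the right-hand side each member has one six-membered ring with two neighbouring nitrogens, and a separate molecule of dinitrogen. Two bonds are gone: C5-N1 and N4-C2. No new link appears between atoms that were unconnected on the left. N1-N4, drawn double on the left, is the triple bond of dinitrogen on the right. In the new ring, C5-N10, C2-N6 and C2-C9, single bonds on the left, gain double-bond character, and N6-N10, a double bond on the left, loses double-bond character. The one group that changes stands on the unlabelled carbon: an ethoxy group, bound through oxygen, in the ethoxy member, and a cyclopropyl ring in the cyclopropyl member. On the left that carbon is bonded to C5 and doubly to C9; on the right it is the ring carbon between C5 and C9, so on both sides the group stands next to those two atoms.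

Structures are not part of the comparison: reactants and products are the gas-phase ones in both media; either member's reaction energy is a difference between the separate, relaxed molecules of the two sides: right-hand side less left-hand side; which member has the lower, that is the more negative, reaction energy is said only for differences above 1.0 kcal/mol; the reaction energies compared are electronic ones, from the single level B3LYP-D3(BJ)/def2-SVP. The ethoxy member's reaction energy in the gas phase amounts to -62.1 kcal/mol, the cyclopropyl member's to -59.1 kcal/mol: the ethoxy member is lower in reaction energy by 3.0 kcal/mol. In a conductor-like polarizable continuum model of acetonitrile the reaction energy of the ethoxy member is -64.4 kcal/mol and that of the cyclopropyl member -61.1 kcal/mol; the difference comes to 3.3 kcal/mol, and the lower value belongs to the ethoxy member. On paper, the cyclopropyl member's reaction forwards and the ethoxy member's backwards add up to an exchange, whose energy is the cyclopropyl member's reaction energy less the ethoxy member's. Putting the conductor-like model of acetonitrile in place of the gas phase shifts the ethoxy member's reaction energy by -2.3 kcal/mol and the cyclopropyl member's by -2.0 kcal/mol; that takes the difference from +3.0 kcal/mol to +3.3 kcal/mol: a change of 0.3 kcal/mol. The count for this class covers 53 pairs built from 42 reactions: the median shift of a reaction energy is 1.8 kcal/mol in size, the median change of a difference 0.3 kcal/mol; eight in ten differences change by 0.5 kcal/mol or less; a lower member is named in the gas phase in 30 pairs; in the conductor-like model of acetonitrile that member stays lower in 28, gives way in none, and the call is too close in 2; this pair was itself counted for the class. For one more pair from the class, the difference in the conductor-like model of acetonitrile can be put equal to the one in the gas phase, a rule that is off by 0.5 kcal/mol or less eight times out of ten; in 28 of the 30 ranked pairs the lower member stays the same; one reaction energy alone shifts by 1.8 kcal/mol in the median, at least double the 0.3 kcal/mol of a difference; agreement between the two settings is counted; the accuracy of the continuum model is a separate matter. For this pair the rule is off by 0.3 kcal/mol, a miss within the 0.5 kcal/mol that covers eight pairs in ten; and the ethoxy member keeps the lower reaction energy from the gas phase to the conductor-like model of acetonitrile.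

How often such an estimate holds was counted on some computed cases of the class; for further cases it may hold less often.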